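Study notes, one step. As drawn: `c1(C)c[c:9]c(N(C(c2ccc(CN3C(=O)/C(CCC3)=C/c3ccc(cc3)Cl)cc2)=O)C[CH:6]=[CH2:2])c(c1)N>>C1C/C(C(=O)N(C1)Cc1ccc(C(=O)N2C[C@H:6]([c:9]3cc(cc(c32)N)C)[CH2:2])cc1)=C\c1ccc(Cl)cc1`. C9 is the radical carbon of the aromatic ring in the reactant. One ring neighbour of C9 carries a hydrogen; the other carries the amide nitrogen, and the next ring carbon round from that one bears the amino group. A methyl group sits on the same ring, meta to C9. The amide nitrogen also holds the allyl group: a methylene, then C6, which carries one hydrogen, then the terminal C2. The acyl group on that nitrogen is a benzoyl unit whose para position links to a lactam arm. What happens here is an attack of an aryl radical on an allyl group that makes a five-membered ring. One bond forms, C6-C9, and none breaks as drawn. C2-C6 becomes single. In the reactant the unpaired electron is drawn on C9; in the product it is drawn on C2, a methylene bonded to the ring carbon C6.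

Open questions. How close are C6 and C9 at the transition state? How much has C2-C6 stretched there? How high does the barrier lie, and what is the energy of the whole step?

The computed saddle point shows C6-C9 of length 2.28 Å at the saddle point and a C2-C6 distance of 1.35 Å at the saddle point. Beside these, the reactant shows a C2-C6 distance of 1.32 Å in the path's first minimum. The product shows C2-C6 of length 1.48 Å at the product end and a C6-C9 distance of 1.52 Å in the path's last minimum.

Now the energies. Counting starts at the minimum on the reactant side, in gas-phase electronic energy. Geometries and energies were produced by OrbMol v2, a neural network potential. How high is the climb? The computation finds a barrier that comes to 4.6 kcal/mol. And the whole step? The closure carries a reaction energy of -31.8 kcal/mol between the path's two minima. The path began from a single starting conformer. The potential imitates ωB97M-V/def2-TZVPD.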